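`CC(=O)[C:5](C)=[N+:6]=[N-:3].[CH2:4]=[CH2:2]>>CC(=O)[C@@:5]1(C)[N:6]=[N:3][CH2:2][CH2:4]1`

`C[C:5](c1ccccc1)=[N+:6]=[N-:3].[CH2:4]=[CH2:2]>>C[C@:5]1(c2ccccc2)[N:6]=[N:3][CH2:2][CH2:4]1`

Read from left to right, both reactions drawn here are of one class: each is a 1,3-dipolar cycloaddition of a diazo compound to an alkene.

One group separates the two structures: the acetyl member carries an acetyl group on C5 where the phenyl member carries a phenyl group. Everything else in the drawings is shared. In each member the diazo compound has a methyl group on C5, and C5 is joined by a double bond to N6, which is joined in turn to the terminal nitrogen N3; N6 carries the formal positive charge and N3 the formal negative charge. The partner in both reactions is ethene, whose two carbons, C4 and C2, are joined by a double bond. Two bonds form: C5-C4 closes at one end of the diazo unit and N3-C2 at the other. No bond is drawn as breaking outright, while C5-N6 drops to a single bond and C4-C2 drops to a single bond. The changed group stands directly on C5, an atom that receives one of the new bonds; the acetyl group is attached through its carbonyl carbon, the phenyl group through a ring carbon. The products are five-membered rings of C5, N6, N3, C2 and C4 with a double bond between the two nitrogen atoms, and C5 carries the methyl group and the acetyl or phenyl group.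

Each structure is the one optimised at B3LYP-D3(BJ)/def2-SVP, whatever the level of its energy; for either member a barrier is the height above the separated molecules; which barrier is the lower is said only for gaps over 1.0 kcal/mol; the numbers compared are electronic energies in the gas phase.

For the acetyl member the barrier at B3LYP-D3(BJ)/def2-SVP is 13.2 kcal/mol, for the phenyl member it is 11.3 kcal/mol; the gap is 1.9 kcal/mol, and the lower barrier is the phenyl member's.

At B3LYP-D3(BJ)/def2-TZVP the barrier is 15.8 kcal/mol for the acetyl member and 13.4 kcal/mol for the phenyl member: the two lie 2.4 kcal/mol apart, and the phenyl member has the lower barrier.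

The acetyl member's barrier moves by +2.6 kcal/mol from B3LYP-D3(BJ)/def2-SVP to B3LYP-D3(BJ)/def2-TZVP, the phenyl member's by +2.1 kcal/mol; with its sign, as the phenyl member's barrier less the acetyl member's, the gap reads -1.9 kcal/mol and then -2.4 kcal/mol: a move of 0.5 kcal/mol.

Taking the counted pairs of the class together, 124 pairs of 143 reactions, the same change of level moves a barrier by 2.4 kcal/mol in the median and a pair's gap by 0.3 kcal/mol, sizes without sign; eight of ten gaps move by 0.6 kcal/mol or less; where the gap is called at B3LYP-D3(BJ)/def2-SVP, in 103 pairs, the order holds at B3LYP-D3(BJ)/def2-TZVP in 100, turns in none and is too close to call in 3; the class's count takes in this pair too.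

Should a further pair of this class come up, the gap at B3LYP-D3(BJ)/def2-TZVP is usually found within 0.6 kcal/mol of the gap at B3LYP-D3(BJ)/def2-SVP; against a gap's 0.3 kcal/mol, a barrier's own median move is 2.4 kcal/mol: twice as much or more; none of these numbers says how accurate either level is.

For this pair the gap's move is 0.5 kcal/mol: within the 0.6 kcal/mol that covers eight cases of ten; the order of the two holds, with the phenyl member the lower at B3LYP-D3(BJ)/def2-SVP as at B3LYP-D3(BJ)/def2-TZVP.

How often such an estimate holds was counted on some computed cases of the class; for further cases it may hold less often.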